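The forecaster could see the drawn structures and the bonds that change, and it could see no number of the calculation. What can anyone read from that? The step as drawn is `CC[C:3]#[N+:7][N-:2]C.C1CC1[C:9]#[CH:8]>>CC[c:3]1[n:7][n:2](C)[c:9](C2CC2)[cH:8]1`.

The step drawn here, read from left to right, is a 1,3-dipolar cycloaddition of a nitrile imine to an alkyne.

Partner A is `CC[C:3]#[N+:7][N-:2]C`, which bears N2, C3 and N7, and partner B is `[CH:8]#[C:9]C1CC1`, which bears C8 and C9.

The drawing fixes the connections. In partner A, C3 carries the ethyl group, N2 carries the methyl group and N7 stands between them. In partner B, C9 carries the cyclopropyl group and C8 is the terminal carbon with its hydrogen. Two bonds must form, C3-C8 and N2-C9, and a five-membered ring closes through N2, N7, C3, C8 and C9.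

What can the drawing not tell? It gives no height for the barrier, no distance for either forming bond at the transition state, and no position of that transition state along the path. Each of these has to be estimated, and then each has to be checked.

The forecaster reasoned that partner B would act as the electron-rich partner. It reasoned that electrons would flow from the alkyne into an empty orbital of partner A concentrated on C3. The forecaster judged C8 to be the most accessible end of the alkyne, and it expected C3-C8 to be the shorter distance at the transition state. N2-C9 was thought to stay long because a substituent sits on each of its two atoms. The forecaster assumed that partner A would be a reactive, high-energy dipole. It reasoned that a large amount of stabilisation would pour into the product. The forecaster concluded that both features would keep the barrier down and would place the transition state early, with both forming bonds still long.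

Now the checks, and the first thing to establish is whether a single saddle point connects the two ends. The calculation locates one with a single imaginary frequency of 327i cm-1, and along the path the bonds change in one stage.

How long are the two contacts at that saddle point? The optimised structure has C3-C8 measuring 2.34 Å at the transition state. The forecast of 2.20 Å for C3-C8 turned out 0.14 Å too short, which counts as a hit.

The other contact needs its own number. The same structure has N2-C9 measuring 2.47 Å. The forecast of 2.50 Å for N2-C9 turned out 0.03 Å too long, which counts as a hit.

What are those distances heading for? The ring at the far end of the path has C3-C8 measuring 1.42 Å at the product end of the path, with N2-C9 measuring 1.37 Å.

A distance still leaves open how much bond exists at it, and a sceptic wants that measured separately. For this, charges are IAO charges and bond orders are Wiberg bond orders in the IAO basis, at B3LYP-D3(BJ)/def2-SVP. The computed saddle point carries a bond order of 0.22 for C3-C8 at the transition state and a bond order of 0.17 for N2-C9. C3-C8 has covered 17% of the way to its product bond order, and N2-C9 has covered 14% of the way to its product bond order. On average the two forming bonds stand at 15% of their change in bond order. The blind forecast that the transition state would be early holds: the transition state is early.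

How evenly is the work shared between the two contacts? The calculation assigns a synchronicity of 0.90 at the transition state, and C3-C8 and N2-C9 are about equally far along at the transition state. What of the bonds inside the old frames? At the same point the computed values are a bond order of 1.44 for N7-N2 at the transition state, a bond order of 2.10 for C3-N7 and a bond order of 2.63 for C8-C9.

How much charge has crossed between the two molecules by then? Partner A has given up 0.06 e of charge at the transition state, and partner B has taken up 0.06 e of charge at the transition state. The blind forecast that electrons would flow from the alkyne into partner A does not hold: the small net flow runs the other way.

The energies remain, and their convention has to be fixed before any of them can be read: unless the sentence names something else, read every energy as electronic energy at ωB97M-V/def2-TZVP on geometries from B3LYP-D3(BJ)/def2-SVP in the gas phase and every barrier as measured from the complex of the two partners. What separates the frontier orbitals of the two molecules? The gap from the HOMO of partner A to the LUMO of partner B at B3LYP-D3(BJ)/def2-SVP, 6.6 eV, and the gap from the HOMO of partner B to the LUMO of partner A at B3LYP-D3(BJ)/def2-SVP, 6.6 eV, are about the same.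

How much energy lies between the two ends of the path? The step comes with a -109.5 kcal/mol reaction energy at ωB97M-V/def2-TZVP//B3LYP-D3(BJ)/def2-SVP in the gas phase, in electronic energy, between the minima at the two ends of the path.

That leaves the question the whole estimate was aimed at, the height of the climb. The calculation arrives at a barrier of 11.1 kcal/mol at ωB97M-V/def2-TZVP//B3LYP-D3(BJ)/def2-SVP in the gas phase, in electronic energy, above the complex of the two partners. The blind forecast of 12.0 kcal/mol for the barrier in electronic energy above the complex of the two partners at ωB97M-V/def2-TZVP//B3LYP-D3(BJ)/def2-SVP in the gas phase turned out 0.9 kcal/mol too high, which counts as a hit.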